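Two molecules start this reaction, and both paths begin from the very same pair: `[CH:1]#[C:5]Cc1ccc(OC)cc1` and `C[S:8][OH:3]`. Before any energy, what does each structure offer? The first drawing holds a six-membered ring with a methoxy group on it and, opposite that group, a methylene group. That methylene is bonded to C5, and a triple bond joins C5 to C1, the end carbon, which carries one hydrogen of its own. In the second drawing, the sulfur S8 carries a methyl group and O3, and O3 carries H3.

On each path, the sulfur and H3 add across the triple bond and O3-H3 breaks. The paths differ in where the two new bonds go. Take the path that puts sulfur on C5: `COc1ccc(C[C:5]#[CH:1])cc1.C[S:8][OH:3]>>COc1ccc(C[C:5](=[CH2:1])[S@@:8](C)=[O:3])cc1`. Here C5-S8 forms and C1-H3 forms. Its product has sulfur on the carbon that holds the methylene link, and C1 ends as a methylene end with two hydrogens. Now take the path that puts sulfur on C1: `COc1ccc(C[C:5]#[CH:1])cc1.C[S:8][OH:3]>>COc1ccc(C/[CH:5]=[CH:1]/[S@:8](C)=[O:3])cc1`. Here the carbons trade roles: C1-S8 forms and C5-H3 forms. In this product, C1 has sulfur and its own hydrogen, C5 has the former H3 and the methylene link, and the double bond is drawn trans. On each path C1-C5 is drawn triple in the starting molecule and double in the product, and O3-S8 goes from single to double. Each product contains every atom of the two starting molecules, so the two products are isomers.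

The drawings leave three things open. Where does each transition state stand on its path? How high is each barrier? And what differs between the two transition states? A sceptic wants the terms fixed before any talk of bonds in motion. The charges are IAO charges and the bond orders are of Wiberg's kind, in the IAO basis, at B3LYP-D3(BJ)/def2-SVP.

Start with the position of the saddle points. The transition state is central in both paths. That still leaves the moving hydrogen to examine, since it has to leave one atom and arrive on another. On the path with sulfur going to C5, how do the bond breaking at O3 and the bond forming at C1 stand against each other? At the transition state of the sulfur at more substituted carbon path, O3-H3 and C1-H3 are about equally far along. The same question goes to the rival path, where the hydrogen arrives on C5. O3-H3 and C5-H3 are about equally far along at the transition state of the sulfur at less substituted carbon path.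

Energy comes next, and the convention has to be clear before any height can mean anything. What follows is electronic energy at ωB97M-V/def2-TZVP on geometries from B3LYP-D3(BJ)/def2-SVP in the gas phase, with each barrier counted from the separated molecules, wherever nothing else is named. With the two paths set side by side, going from the sulfur at less substituted carbon path to the sulfur at more substituted carbon path lowers the barrier in electronic energy above the separated molecules at ωB97M-V/def2-TZVP//B3LYP-D3(BJ)/def2-SVP in the gas phase by 6.3 kcal/mol, from 16.2 kcal/mol to 9.9 kcal/mol. In the calculation, the sulfur at more substituted carbon path is favoured over the sulfur at less substituted carbon path, of the paths computed.

What differs at the saddle points themselves? It helps to strike off what need not be examined. The two paths are about the same in the mean share of their change in bond order that the three forming and breaking bonds have made, the charge on S8, the charge on O3, the charge on H3 and the synchronicity, all at the transition state. That leaves the two carbons of the triple bond to inspect, and the reader has to keep the labels in mind: the carbon receiving H3 is C1 on one path and C5 on the other. Where the hydrogen heads for C1 and sulfur for C5, the optimised structure has C1 with a charge of -0.37 e at the transition state of the sulfur at more substituted carbon path and C5 with a charge of -0.02 e. Where the hydrogen heads for C5 and sulfur for C1, the calculation has C5 with a charge of -0.16 e at the transition state of the sulfur at less substituted carbon path and C1 with a charge of -0.22 e.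

A careful reader asks about the products as well: how do the two reaction energies stand? The reaction energy in electronic energy between the separate, relaxed molecules of the two sides at ωB97M-V/def2-TZVP//B3LYP-D3(BJ)/def2-SVP in the gas phase on the sulfur at less substituted carbon path, -32.3 kcal/mol, and that on the sulfur at more substituted carbon path, -32.5 kcal/mol, are about the same. One question remains: how do the two barriers look with the method that produced the geometries? The barrier in electronic energy above the separated molecules at B3LYP-D3(BJ)/def2-SVP in the gas phase on the sulfur at more substituted carbon path, 3.6 kcal/mol, is lower than that on the sulfur at less substituted carbon path, 9.4 kcal/mol.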